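`CC(=O)OC[Si:8](C)(C)[N:4](C)[C:7](C)=[O:2]`

Start with what sits where. Si8 carries two methyl groups, a methylene that leads through oxygen to an acetate ester, and the nitrogen N4. N4 carries a methyl group and the carbonyl carbon C7, and C7 carries a methyl group and the oxygen O2. So N4 and O2 both hang on C7, and Si8 starts on N4.

The reaction as drawn: `CC(=O)OC[Si:8](C)(C)[N:4](C)[C:7](C)=[O:2]>>CC(=O)OC[Si:8](C)(C)[O:2]/[C:7](C)=[N:4]/C`.

As drawn, from left to right, this step is a 1,3-shift of a silyl group from nitrogen to oxygen.

Reading the two sides against each other, Si8-O2 forms and Si8-N4 breaks. N4-C7 rises to a double bond, and C7-O2 drops to a single bond. The ester end of the molecule is drawn the same on both sides.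

The saddle point and the minima on both sides were optimised at B3LYP-D3(BJ)/def2-SVP. The other levels in these notes are single points on those structures.

Open questions for later me: how high is the barrier for this step? What reaction energy goes with it? And how far do those numbers differ from level to level, with the functional swapped on the same basis set, and then with the basis set swapped on the same functional?

Energies are given in electronic energy at B3LYP-D3(BJ)/def2-SVP in the gas phase, unless something else is named, and a barrier is counted from the reactant at its lowest located minimum.

On the geometry's own terms, the step has a barrier in electronic energy above the reactant at its lowest located minimum at B3LYP-D3(BJ)/def2-SVP in the gas phase that comes to 15.3 kcal/mol. Between its two sides the calculation finds a reaction energy in electronic energy between the separate, relaxed molecules of the two sides at B3LYP-D3(BJ)/def2-SVP in the gas phase that comes to 4.7 kcal/mol.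

Now the functional swap, which brings in ωB97X-D/def2-SVP. The same saddle point now carries a barrier in electronic energy above the reactant at its lowest located minimum at ωB97X-D/def2-SVP//B3LYP-D3(BJ)/def2-SVP in the gas phase that comes to 15.2 kcal/mol. The two sides come with a reaction energy in electronic energy between the separate, relaxed molecules of the two sides at ωB97X-D/def2-SVP//B3LYP-D3(BJ)/def2-SVP in the gas phase that comes to 5.7 kcal/mol. Against the geometry's own level: in electronic energy in the gas phase, the change from B3LYP-D3(BJ)/def2-SVP to ωB97X-D/def2-SVP//B3LYP-D3(BJ)/def2-SVP moves the barrier, counted from the reactant at its lowest located minimum, by 0.1 kcal/mol, which counts as about the same.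

Next the basis set swap, which brings in ωB97X-D/6-311+G(d,p). Here the saddle point carries a barrier in electronic energy above the reactant at its lowest located minimum at ωB97X-D/6-311+G(d,p)//B3LYP-D3(BJ)/def2-SVP in the gas phase that comes to 17.9 kcal/mol. For the two sides there is a reaction energy in electronic energy between the separate, relaxed molecules of the two sides at ωB97X-D/6-311+G(d,p)//B3LYP-D3(BJ)/def2-SVP in the gas phase that comes to 6.0 kcal/mol. Last line for this step: in electronic energy in the gas phase, the change from B3LYP-D3(BJ)/def2-SVP to ωB97X-D/6-311+G(d,p)//B3LYP-D3(BJ)/def2-SVP raises the barrier, counted from the reactant at its lowest located minimum, by 2.6 kcal/mol.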